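`COCc1ccc([C:6]#[N+:8][S-:9])cc1.C[CH:1]=[CH2:5]>>COCc1ccc([C:6]2=[N:8][S:9][CH2:5][C@@H:1]2C)cc1`

`O=C(c1ccc([C:6]#[N+:8][S-:9])cc1)C(F)(F)F.C[CH:1]=[CH2:5]>>C[C@H:1]1[C:6](c2ccc(C(=O)C(F)(F)F)cc2)=[N:8][S:9][CH2:5]1`

Taken from left to right as drawn, the one reaction is a 1,3-dipolar cycloaddition of a nitrile sulfide to an alkene and so is the other.

The one change between the two structures is the group on the benzene ring: the methoxymethyl member has a methoxymethyl group there, a methylene carbon bonded to the ring and carrying a methoxy oxygen, and the trifluoroacetyl member has a trifluoroacetyl group, a carbonyl carbon bonded to the ring and carrying a trifluoromethyl group. For both members alike, the left-hand side holds two separate molecules. One is the aryl nitrile sulfide, with C6 triple-bonded to N8, a positive charge on N8 and a negative charge on S9. The other is the alkene, whose C1 carries a methyl group and whose C5 is the methylene end. The right-hand side holds one molecule, with a new five-membered ring. Reading round that ring from the carbon bearing the aryl group gives C6, N8, S9, C5, C1. Two bonds form, C6-C1 and S9-C5. C1-C5 drops to a single bond. C6-N8 is drawn triple on the left and double on the right, and the charges on N8 and S9 are gone. The changed group sits at the ring position opposite the carbon that holds C6, on both sides of each reaction. It stands on none of the atoms whose bonds change and next to none of them: it is further off, with the benzene ring between it and C6.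

Both reaction energies are defined alike: the difference between the separate, relaxed molecules of the two sides, with the left-hand side subtracted; lower means more negative or less positive, and a lower member is named only where the two differ by more than 1.0 kcal/mol; the four numbers rest on the structures optimised at B3LYP-D3(BJ)/def2-SVP; only the level changes; the reaction energies stay electronic and in the gas phase. At B3LYP/def2-SVP, -34.6 kcal/mol is computed as the reaction energy of the methoxymethyl member, -36.4 kcal/mol as that of the trifluoroacetyl member; the trifluoroacetyl member's reaction energy is the lower of the two, by 1.8 kcal/mol. At B3LYP-D3(BJ)/def2-SVP the methoxymethyl member shows a reaction energy of -43.6 kcal/mol, the trifluoroacetyl member one of -45.3 kcal/mol; the two differ by 1.7 kcal/mol, with the trifluoroacetyl member the lower. On paper, the trifluoroacetyl member's reaction forwards and the methoxymethyl member's backwards add up to an exchange, whose energy is the trifluoroacetyl member's reaction energy less the methoxymethyl member's. From B3LYP/def2-SVP to B3LYP-D3(BJ)/def2-SVP, -9.0 kcal/mol is the shift of the methoxymethyl member's reaction energy and -8.9 kcal/mol that of the trifluoroacetyl member's; with its sign, the difference is -1.8 kcal/mol before and -1.7 kcal/mol after the change, 0.1 kcal/mol apart. For 1,131 pairs from 621 reactions of the class, 0.9 kcal/mol is the median size of a difference's change, 10.1 kcal/mol that of a reaction energy's shift; in eight pairs out of ten the change is 1.9 kcal/mol or less; ranking is possible at B3LYP/def2-SVP for 879 pairs: at B3LYP-D3(BJ)/def2-SVP the ranking comes out the same in 792, opposite in 6, too close to call in 81; this pair was itself counted. Looking ahead to the next pair of this class, the difference at B3LYP-D3(BJ)/def2-SVP can be put equal to the one at B3LYP/def2-SVP, a rule that is off by 1.9 kcal/mol or less eight times out of ten; in 792 of the 879 ranked pairs the lower member stays the same; for a single reaction energy the median shift is 10.1 kcal/mol, two times the difference's 0.9 kcal/mol or more; the counts compare one setting with the other and give no verdict on either level. For this pair the rule is off by 0.1 kcal/mol, a miss within the 1.9 kcal/mol that covers eight pairs in ten; the trifluoroacetyl member stays the lower member, at B3LYP/def2-SVP and at B3LYP-D3(BJ)/def2-SVP.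

How often such an estimate holds was counted on some computed cases of the class; for further cases it may hold less often.

On the same geometries the more reliable ωB97M-V/def2-TZVP gives reaction energies of -51.5 kcal/mol for the methoxymethyl member and -54.0 kcal/mol for the trifluoroacetyl member.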